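`C[C:8]([O:2][C@@H:5](c1cccnc1)[CH:6]=[CH2:3])=[CH2:9]>>C[C:8](=[O:2])[CH2:9][CH2:3]/[CH:6]=[CH:5]\c1cccnc1`

`C[C:8]([O:2][C@@H:5](c1ccco1)[CH:6]=[CH2:3])=[CH2:9]>>C[C:8](=[O:2])[CH2:9][CH2:3]/[CH:6]=[CH:5]\c1ccco1`

Each of the two reactions drawn here, read from left to right, is a Claisen-type [3,3]-sigmatropic rearrangement of an allyl vinyl or allyl aryl ether, sulfide or amine.

The single change between the two structures is the ring on C5: the 3-pyridyl member carries a six-membered pyridine ring, bound through the carbon once removed from its nitrogen, and the 2-furyl member carries a five-membered furan ring, bound through the carbon next to its oxygen. Every other atom is the same in both. Each reactant is an ether in which O2 joins two carbon units: C5, which bears the ring, a hydrogen and the vinyl unit of C6 and C3; and C8, which bears a methyl group and the methylene end C9. In both reactions C9-C3 forms and O2-C5 breaks, while C8-O2 rises to a double bond, C9-C8 drops to a single bond, C5-C6 rises to a double bond and C6-C3 drops to a single bond. The reacting atoms C8, O2, C5, C6, C3 and C9 form a ring of six atoms. The changed group stands directly on a reacting atom, C5, which loses its bond to O2. Each product is a ketone with its carbonyl at C8 and a chain through C9 and C3 to C6; the ring stays on C5, and the new double bond has C3 and that ring on the same side.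

A barrier means, for both members, the height above the reactant at its lowest located minimum; the geometries come from B3LYP-D3(BJ)/def2-SVP for both levels; which barrier is the lower is said only for gaps over 1.0 kcal/mol; every barrier below is an electronic energy in the gas phase.

The 3-pyridyl member's barrier stands at 29.1 kcal/mol and the 2-furyl member's at 24.8 kcal/mol at B3LYP/def2-SVP; the gap is 4.3 kcal/mol, and the lower barrier is the 2-furyl member's.

At B3LYP-D3(BJ)/def2-SVP, the 3-pyridyl member has a barrier of 25.2 kcal/mol and the 2-furyl member one of 21.8 kcal/mol: the two lie 3.4 kcal/mol apart, and the 2-furyl member has the lower barrier.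

The barriers move by -3.9 kcal/mol for the 3-pyridyl member and by -3.0 kcal/mol for the 2-furyl member between B3LYP/def2-SVP and B3LYP-D3(BJ)/def2-SVP; the 2-furyl member's barrier less the 3-pyridyl member's makes a gap of -4.3 kcal/mol before the change and of -3.4 kcal/mol after, a move of 0.9 kcal/mol.

Over 1,500 counted pairs, made of 1,538 reactions of this class, the sizes of the moves have these medians: 3.3 kcal/mol for a barrier, 0.5 kcal/mol for a gap; for eight of ten gaps the move is 1.0 kcal/mol or less; of the 877 pairs whose gap is called at B3LYP/def2-SVP, the order at B3LYP-D3(BJ)/def2-SVP is the same in 732, the reverse in none and too close to call in 145; this pair is among those counted.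

When a further pair of the class is taken up, what the gap is at B3LYP/def2-SVP serves as the estimate at B3LYP-D3(BJ)/def2-SVP, and eight of ten stay within 1.0 kcal/mol of that; a barrier by itself moves by 3.3 kcal/mol in the median, at least twice as far as a gap (0.5 kcal/mol); these numbers are on the change of level alone, not on how true either level is.

Here the gap moves by 0.9 kcal/mol, which is within the allowance of 1.0 kcal/mol; the 2-furyl member has the lower barrier at B3LYP/def2-SVP and at B3LYP-D3(BJ)/def2-SVP alike: the order holds.

How often such an estimate holds was counted on some computed cases of the class; for further cases it may hold less often.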